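`CC(C)/[CH:3]=[S+:9]/[O-:7].C1CC1[C:5]#[CH:1]`

What does swapping the isopropyl group on C3 for a 4-chlorophenyl group do to this ring closure with the cyclopropyl alkyne?

Let us start with what the drawings show. The isopropyl member runs `CC(C)/[CH:3]=[S+:9]/[O-:7].C1CC1[C:5]#[CH:1]>>CC(C)[C@@H:3]1[S:9][O:7][C:5](C2CC2)=[CH:1]1`. The carbon C3 carries the isopropyl group and a double bond to S9, and S9 carries O7. In the other member the partner is `[O-:7]/[S+:9]=[CH:3]/c1ccc(Cl)cc1`, with the 4-chlorophenyl group on that same carbon. The alkyne `[CH:1]#[C:5]C1CC1` serves in both: C1 is its terminal carbon, and C5 carries the cyclopropyl ring. Two bonds form, C3-C1 and O7-C5, while C3-S9 drops to a single bond and C1-C5 drops from a triple to a double bond. The atoms C3, S9, O7, C5 and C1 end up in a ring of five atoms. So the group that changes sits directly on an atom that gains a bond.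

Here is how a forecaster reasoned from the structures alone. The forecaster reasoned that the alkyne would act as the electron-rich partner and that C3 would be the electrophilic site. It expected that a group making C3 electron-poor would speed the reaction and that a group pushing density into C3 would slow it. The forecaster thought that the 4-chlorophenyl group would pull density from C3 through conjugation. The forecaster judged that the isopropyl group would push density toward C3 and would add branching at the forming bond. Some conjugation should be lost as C3 pyramidalizes, but the forecaster judged that loss to be the weaker effect. The forecaster concluded that the 4-chlorophenyl member would have the lower barrier by a margin that it named.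

What follows is electronic energy at ωB97M-V/def2-TZVP on geometries from B3LYP-D3(BJ)/def2-SVP in the gas phase wherever nothing else is named, with each barrier counted from the separated molecules. On the direction of the effect, the blind forecast that the 4-chlorophenyl member would have the lower barrier holds: the barrier in electronic energy above the separated molecules at ωB97M-V/def2-TZVP//B3LYP-D3(BJ)/def2-SVP in the gas phase for the 4-chlorophenyl member, 18.4 kcal/mol, is lower than that for the isopropyl member, 20.6 kcal/mol. The blind forecast of 2.0 kcal/mol for the gap by which the 4-chlorophenyl member would lie below the other, both barriers taken in electronic energy above the separated molecules at ωB97M-V/def2-TZVP//B3LYP-D3(BJ)/def2-SVP in the gas phase, came out 0.2 kcal/mol too small, which counts as a hit. Set side by side, the barrier in electronic energy above the separated molecules at ωB97M-V/def2-TZVP//B3LYP-D3(BJ)/def2-SVP in the gas phase of the 4-chlorophenyl member lies 2.2 kcal/mol below that of the isopropyl member.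

Now look inside each transition state. By bond order is meant the Wiberg bond order in the IAO basis, by charge the IAO charge, at B3LYP-D3(BJ)/def2-SVP. The new bond on the carbon carrying the changed group is C3-C1, and the new bond across the ring is O7-C5. Taking the two bonds and the three carbons in turn, the two members are about the same in the share of its change in bond order that C3-C1 has made, the share of its change in bond order that O7-C5 has made, the charge on C3, the charge on C1 and the charge on C5, all at the transition state. Within the isopropyl member, at the transition state of the isopropyl member, C3-C1 is further along than O7-C5. The transition state is early in both members. The oxygen comes next: the charge on O7 at the transition state of the isopropyl member, -0.75 e, is more negative than that at the transition state of the 4-chlorophenyl member, -0.72 e.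

The step ends at the rings `CC(C)[C@H:3]1[CH:1]=[C:5](C2CC2)[O:7][S:9]1` and `Clc1ccc([C@@H:3]2[CH:1]=[C:5](C3CC3)[O:7][S:9]2)cc1`, each holding S9 and O7 side by side. The reaction energy in electronic energy between the separate, relaxed molecules of the two sides at ωB97M-V/def2-TZVP//B3LYP-D3(BJ)/def2-SVP in the gas phase for the isopropyl member, -54.3 kcal/mol, and that for the 4-chlorophenyl member, -53.6 kcal/mol, are about the same. One pair of barriers remains, from the method behind the geometries: the barrier in electronic energy above the separated molecules at B3LYP-D3(BJ)/def2-SVP in the gas phase for the isopropyl member, 10.4 kcal/mol, and that for the 4-chlorophenyl member, 9.7 kcal/mol, are about the same.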